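`O=[C:4]1[CH2:1]/[C:5](=C\Cc2ccccc2)[O:7]1`

Which of C1-C4, O7-C5, C1-C5 and C4-O7 have to break, and which have to turn into double bonds, in `O=[C:4]1[CH2:1]/[C:5](=C\Cc2ccccc2)[O:7]1>>O=[C:4]=[O:7].C(Cc1ccccc1)=[C:5]=[CH2:1]`?

The step drawn here, read from left to right, is a loss of carbon dioxide from a 4-alkylidene beta-lactone to an allene.

What is the starting molecule? The reactant `O=[C:4]1[CH2:1]/[C:5](=C\Cc2ccccc2)[O:7]1` holds a four-membered ring, with the atoms in the sequence C4, C1, C5, O7 and a bond from O7 back to C4. C4 is the carbonyl carbon of the ring's ester group: it carries an oxygen outside the ring by a double bond and is joined to the ring oxygen O7 by a single bond. C1 is a methylene carbon with two hydrogens, and it stands between C4 and C5. C5 is bonded to C1 and O7 and carries, by a double bond outside the ring, a carbon with one hydrogen and a benzyl group.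

Which bonds are lost? Two bonds break, C1-C4 and O7-C5. These two ring bonds share no atom. C4 keeps O7 as its one ring neighbour, and C5 keeps C1, and the ring comes apart into two molecules.

What is new in the products? C4-O7 rises to a double bond. In `O=[C:4]=[O:7]`, C4 now bears two double bonds to oxygen. C1-C5 rises to a double bond as well. In `[CH2:1]=[C:5]=CCc1ccccc1`, C5 now bears two double bonds, one to C1 and one to the carbon with the benzyl group, and C1 is the methylene end of the chain.

On geometries from B3LYP-D3(BJ)/def2-SVP throughout: electronic energies in the gas phase, with barriers from the reactant at its lowest located minimum.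

47.5 kcal/mol at B3LYP-D3(BJ)/def2-SVP, 50.8 kcal/mol at ωB97M-V/def2-TZVP: this step's barrier moves by +3.3 kcal/mol between the two.

The class's own record, 39 steps computed alike: a median move of +3.8 kcal/mol, eight of ten from +3.2 kcal/mol to +4.4 kcal/mol: this step lies inside that span.

What to allow for on a next step of this class computed alike: 0.6 kcal/mol around the barrier at B3LYP-D3(BJ)/def2-SVP with the class's median added, as in eight of ten or more of these steps.

This step's own sum, 51.3 kcal/mol, misses its barrier at ωB97M-V/def2-TZVP by 0.5 kcal/mol: within the allowance; with nothing added the two barriers lie 3.3 kcal/mol apart; this step is one of the 39 steps counted.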